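`CC[C:2]#[N+:3][O-:8].O=C[C:4](Cl)=[CH2:7]`

The ring in which the bonds of this cycloaddition change has five members: C2, N3 and O8 from the nitrile oxide `CCC#[N+][O-]`, and C4 and C7 from the alkene `C=C(Cl)C=O`. With labels on the reacting atoms the reaction is `CC[C:2]#[N+:3][O-:8].O=C[C:4](Cl)=[CH2:7]>>CC[C:2]1=[N:3][O:8][CH2:7][C@@:4]1(Cl)C=O`. The three-atom partner carries an ethyl group on C2, a formal positive charge on N3 and a formal negative charge on O8. In the two-atom partner, C4 bears a chlorine atom and the aldehyde group, while C7 is an unsubstituted methylene end.

Reading reactants against product fixes what has to happen. C2-C4 forms, and with it C4 becomes a quaternary stereocentre holding chlorine, the aldehyde carbon, C7 and C2. O8-C7 forms at the other end of the alkene and closes the ring. Within the partners, the triple bond C2-N3 drops to a double bond, and the double bond C4-C7 drops to a single bond. The product `CC[C:2]1=[N:3][O:8][CH2:7][C@@:4]1(Cl)C=O` is a five-membered heterocycle that keeps the ethyl group on C2. At the transition state the five reacting atoms form a ring, and the aldehyde carbonyl group is s-trans to the reacting double bond C4-C7.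

The drawn structures leave several matters open. Where on the path does the transition state lie? How long are the two new bonds there, and what bond orders do they carry? How high is the barrier? And does the change of bonds take place in a single sweep or in separate episodes?

Two conventions are needed for what comes next. For the electronic structure, bond orders are Wiberg bond orders in the IAO basis. For the energetics, what follows is electronic energy at B3LYP-D3(BJ)/def2-SVP in the gas phase wherever nothing else is named, with each barrier counted from the complex of the two partners.

On the question of episodes, along the path the bonds change in one stage. The place to inspect is then the top of the profile, where the two contacts at either end of the alkene can be set side by side: 43% into the stretch of the path in which the bonds change, the electronic energy at B3LYP-D3(BJ)/def2-SVP in the gas phase stands at 15.2 kcal/mol above the complex of the two partners; C2-C4 is 2.23 Å long (bond order 0.27), O8-C7 is 2.06 Å long (0.36). As to its location, judged by how far the bond changes have come, the transition state is early.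

Each contact also has a marker of its own progress. In the calculation, C2-C4 reaches half of its change at 59% of the stretch of the path in which the bonds change, and O8-C7 reaches half of its change at 53% of that stretch. These two values are all that the computed path offers on the relative timing of the two contacts, and no ranking is drawn from them in this discussion.

The height of the profile at its top defines the barrier. The optimised path has a barrier in electronic energy above the complex of the two partners at B3LYP-D3(BJ)/def2-SVP in the gas phase that comes to 15.2 kcal/mol. A single-point evaluation on the same geometries yields a barrier in electronic energy above the complex of the two partners at ωB97M-V/def2-TZVP//B3LYP-D3(BJ)/def2-SVP in the gas phase that comes to 16.8 kcal/mol.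

What remains is the product end of the stretch, where the heterocycle is to be looked at with both ring-closing contacts in place: 97% into the stretch of the path in which the bonds change, the electronic energy at B3LYP-D3(BJ)/def2-SVP in the gas phase stands at 19.9 kcal/mol below the complex of the two partners; C2-C4 is 1.64 Å long (bond order 0.88), O8-C7 is 1.54 Å long (0.88).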